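I start with the drawing and read it atom by atom: `c1csc([C:4]#[N+:5][O-:2])c1.CO/[CH:1]=[CH:3]/C>>CO[C@@H:1]1[C:4](c2cccs2)=[N:5][O:2][C@H:3]1C`

On the left, C4 carries a thiophene ring, attached through the ring carbon next to sulfur. C4 is triply bonded to N5. N5 carries a formal plus charge and is joined to O2, which carries a formal minus charge. In the other partner, C1 and C3 share a double bond. C1 carries a methoxy group and one hydrogen. C3 carries a methyl group and one hydrogen.

On the right, the formal charges are gone. A new five-membered ring runs C1, C4, N5, O2, C3 and back to C1. The thiophene ring is drawn alike on both sides. The methoxy group stays on C1, now next to C4. The methyl group stays on C3, now next to O2. Both C1 and C3 are drawn as stereocentres.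

The step drawn here, read from left to right, is a 1,3-dipolar cycloaddition of a nitrile oxide to an alkene.

I fix the bond changes now. Two bonds form: C4-C1 and O2-C3. C1-C3 drops to a single bond. C4-N5 is drawn triple on the left and double on the right.

That leaves me with things to settle: the place of the transition state, its height, and how far the forming bonds have come there. I pin down the terms. Here the level is B3LYP-D3(BJ)/def2-SVP in the gas phase, energies are told in electronic energy and a barrier is measured from the complex of the two partners, save where something else is named. The charges are IAO charges and the bond orders are of Wiberg's kind, in the IAO basis.

Where does the transition state lie? 33% of the stretch of the path in which the bonds change lies before the transition state. I look there at C4 and C1, then at O2 and C3. 33% into the stretch of the path in which the bonds change, the electronic energy at B3LYP-D3(BJ)/def2-SVP in the gas phase stands at 19.1 kcal/mol above the complex of the two partners; C4-C1 is 2.16 Å long (bond order 0.32), O2-C3 is 2.31 Å long (0.23).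

How high is the barrier? The calculation gives a barrier of 19.1 kcal/mol in electronic energy above the complex of the two partners at B3LYP-D3(BJ)/def2-SVP in the gas phase. Beside it stands a barrier of 21.7 kcal/mol in electronic energy above the complex of the two partners at ωB97M-V/def2-TZVP//B3LYP-D3(BJ)/def2-SVP in the gas phase.

How far have the forming bonds come at the transition state? At the transition state the two forming bonds stand, on average, at 29% of their change in bond order; under 40% counts as early and over 60% as late, so it is early; the per cent of the stretch measures something else, the place on the way. Along the path the bonds change in one stage.

I go on along the path and look again at C4-C1 and O2-C3. 95% into the stretch of the path in which the bonds change, the electronic energy at B3LYP-D3(BJ)/def2-SVP in the gas phase stands at 20.6 kcal/mol below the complex of the two partners; C4-C1 is 1.58 Å long (bond order 0.92), O2-C3 is 1.65 Å long (0.81). The path goes on beyond the point at 95% of that stretch: the energy there is still 12.6 kcal/mol above the minimum at the product end of the path. The calculation finds a reaction energy that comes to -33.2 kcal/mol in electronic energy between the minima at the two ends of the path at B3LYP-D3(BJ)/def2-SVP in the gas phase. On the same geometries the more reliable ωB97M-V/def2-TZVP gives this step a reaction energy of -43.3 kcal/mol.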